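I start with what is drawn. In the diene `C1CC12[CH:2]=[CH:5][CH:1]=[CH:6]2`, the two end carbons C2 and C6 each sit next to the same ring carbon, and that carbon is also part of a cyclopropane ring. In the thiocarbonyl partner `C[C:7](c1ccccc1)=[S:9]`, C7 carries a methyl group and a phenyl group and is double-bonded to S9. The product as drawn is `C[C@@:7]1(c2ccccc2)[C@@H:2]2C3(CC3)[C@@H:6]([CH:1]=[CH:5]2)[S:9]1`.

I read off the changes one at a time. C2-C7 forms. C6-S9 forms. C7-S9 drops to a single bond. C2-C5 and C1-C6 each drop to a single bond. C1-C5 rises to a double bond. The atoms C2, C5, C1, C6, S9 and C7 make up a ring of six atoms in the product.

The step drawn here, read from left to right, is a hetero-Diels-Alder reaction of a diene with a thiocarbonyl compound.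

The saddle point I follow is the exo one, with phenyl as the reference group. How high is its barrier? Which kind of energy do I quote, and from which zero do I count? I take these questions in turn.

Here the level is ωB97M-V/def2-TZVP//B3LYP-D3(BJ)/def2-SVP in the gas phase, energies are told in electronic energy and a barrier is measured from the separated molecules, save where something else is named.

I begin with the bare electronic energy, and the calculation gives a 10.3 kcal/mol barrier above the separated molecules, in electronic energy at ωB97M-V/def2-TZVP//B3LYP-D3(BJ)/def2-SVP in the gas phase. Next I bring in zero-point energy and have an 11.4 kcal/mol barrier above the separated molecules, in electronic energy with zero-point energy at ωB97M-V/def2-TZVP//B3LYP-D3(BJ)/def2-SVP in the gas phase.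

The enthalpy of activation is the difference in enthalpy between the transition state and the starting point of the count. For this step I get a 10.9 kcal/mol barrier above the separated molecules, in enthalpy at ωB97M-V/def2-TZVP//B3LYP-D3(BJ)/def2-SVP in the gas phase.

Now I turn to free energy, where the climb comes out as a 25.2 kcal/mol barrier above the separated molecules, in free energy (harmonic, 1 atm) at ωB97M-V/def2-TZVP//B3LYP-D3(BJ)/def2-SVP in the gas phase. I change the treatment of the low modes and arrive at a 25.5 kcal/mol barrier above the separated molecules, in free energy (low modes after Grimme, 1 atm) at ωB97M-V/def2-TZVP//B3LYP-D3(BJ)/def2-SVP in the gas phase. The standard state is the last thing I vary, and that brings me to a 23.3 kcal/mol barrier above the separated molecules, in free energy (harmonic, 1 M) at ωB97M-V/def2-TZVP//B3LYP-D3(BJ)/def2-SVP in the gas phase. With both changes in place I have a 23.6 kcal/mol barrier above the separated molecules, in free energy (low modes after Grimme, 1 M) at ωB97M-V/def2-TZVP//B3LYP-D3(BJ)/def2-SVP in the gas phase.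

Now the zero. Up to now I have counted from the separated molecules. The two partners also form a complex, and I can count from there. From that complex I have a 16.5 kcal/mol barrier above the complex of the two partners, in electronic energy at ωB97M-V/def2-TZVP//B3LYP-D3(BJ)/def2-SVP in the gas phase. How far apart do the two zeros lie? Counted from the complex of the two partners the barrier in electronic energy at B3LYP-D3(BJ)/def2-SVP in the gas phase is 8.0 kcal/mol higher than counted from the separated molecules. Keep basis-set superposition in mind: with a double-zeta basis, partners that sit close use each other's basis functions, so the complex and the saddle point both come out a few kcal/mol too low relative to the separated molecules.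

Where does the step lead? The path ends with a reaction energy of -10.7 kcal/mol between the minima at the two ends of the path, in electronic energy at B3LYP-D3(BJ)/def2-SVP in the gas phase. The step has a reaction energy of -17.0 kcal/mol between the minima at the two ends of the path, in electronic energy at ωB97M-V/def2-TZVP//B3LYP-D3(BJ)/def2-SVP in the gas phase.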